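`COCc1ccc([C:6]#[N+:4][S-:3])cc1.[CH:5]#[CH:8]>>COCc1ccc(-[c:6]2[n:4][s:3][cH:8][cH:5]2)cc1`

`O=Cc1ccc([C:6]#[N+:4][S-:3])cc1.[CH:5]#[CH:8]>>O=Cc1ccc(-[c:6]2[n:4][s:3][cH:8][cH:5]2)cc1`

Taken from left to right as drawn, the one reaction is a 1,3-dipolar cycloaddition of a nitrile sulfide to an alkyne and so is the other.

One swap separates the two drawings: a methoxymethyl group in the methoxymethyl member, a formyl group in the formyl member. The methoxymethyl group is a ring-bound methylene carbon, then oxygen, then a methyl group. The formyl group is a ring-bound carbon with one hydrogen and a double bond to oxygen.

Left-hand side of each member: two molecules. One is the nitrile sulfide, with the benzene ring on C6, a triple bond C6-N4, a formal plus on N4 and a formal minus on S3, the chain ending at S3. The other is the alkyne, C5 and C8 joined by a triple bond. Right-hand side: one molecule, a five-membered ring holding one sulfur and one nitrogen, with the benzene ring attached. Ring order: C6, C5, C8, S3, N4, and back to C6.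

Two bonds are new, for both members alike: C6-C5 forms and S3-C8 forms. No pair of atoms bonded on the left comes apart. C6-N4 and C5-C8, triple on the left, are ring bonds on the right, and the formal charges on N4 and S3 are gone.

Position of the swapped group, the same on both sides: on the benzene ring carbon across from the one bonded to C6. That is on no atom whose bonds change and next to none; the benzene ring lies between it and C6.

Both reaction energies are defined alike: the difference between the separate, relaxed molecules of the two sides, with the left-hand side subtracted; lower means further towards the negative; at 1.0 kcal/mol or less apart, two reaction energies are too close to call; the four reaction energies are electronic energies, computed at B3LYP-D3(BJ)/def2-SVP; the four numbers rest on the structures optimised in the gas phase.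

Taken in the gas phase, the reaction energy is -82.2 kcal/mol in the methoxymethyl member's case and -83.4 kcal/mol in the formyl member's: the formyl member is lower in reaction energy by 1.2 kcal/mol.

In a conductor-like polarizable continuum model of toluene, -80.2 kcal/mol is computed as the reaction energy of the methoxymethyl member, -81.7 kcal/mol as that of the formyl member; the two differ by 1.5 kcal/mol, with the formyl member the lower.

Run the formyl member's reaction forwards and the methoxymethyl member's backwards, on paper: the energy of that exchange is the formyl member's reaction energy less the methoxymethyl member's.

Between the gas phase and the conductor-like model of toluene the shifts in reaction energy are +2.0 kcal/mol for the methoxymethyl member, +1.7 kcal/mol for the formyl member; that takes the difference from -1.2 kcal/mol to -1.5 kcal/mol: a change of 0.3 kcal/mol.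

Within the class (363 counted pairs from 281 reactions), a pair's difference changes by a median of 0.2 kcal/mol, against 1.8 kcal/mol for a reaction energy alone, both as sizes; in eight pairs out of ten the change is 0.6 kcal/mol or less; a lower member is named in the gas phase in 186 pairs; in the conductor-like model of toluene that member stays lower in 176, gives way in none, and the call is too close in 10; that count includes this pair.

For one more pair from the class, take the difference in the conductor-like model of toluene to be its value in the gas phase: within 0.6 kcal/mol of that value eight times out of ten; the lower member stays the lower in 176 of 186 pairs that can be ranked; single reaction energies are shifted at least twice as much, 1.8 kcal/mol against 0.2 kcal/mol in the median; whether the continuum model is right in itself, these counts do not say.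

Held against that rule, this pair's difference changes by 0.3 kcal/mol, within the rule's 0.6 kcal/mol; in the gas phase as in the conductor-like model of toluene, the lower reaction energy belongs to the formyl member.

How often such an estimate holds was counted on some computed cases of the class; for further cases it may hold less often.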